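`CC(=O)OCc1ccccc1-[c:9]1[n:7][n:6][n:1](C)[n:4]1`

Off the drawing: C9 carries a benzene ring and N1 carries a methyl group, and on that benzene ring the carbon next to the one joined to C9 bears a methylene group, itself bonded to the single-bonded oxygen of an acetate ester. The reaction as drawn: `CC(=O)OCc1ccccc1-[c:9]1[n:7][n:6][n:1](C)[n:4]1>>CC(=O)OCc1ccccc1[C:9]#[N+:4][N-:1]C.[N:7]#[N:6]`. The step drawn here, read from left to right, is a loss of dinitrogen from a 2-substituted tetrazole to a nitrile imine. The reactant `CC(=O)OCc1ccccc1-[c:9]1[n:7][n:6][n:1](C)[n:4]1` holds a five-membered ring of one carbon and four nitrogens. In that ring C9 is bonded to N7 and N4, N6 stands between N7 and N1, and N4 stands between C9 and N1. The ring opens at two places: C9-N7 breaks and N1-N6 breaks. N7 and N6 are neighbours in the ring, and in the product they are the two atoms of dinitrogen `N#N`, joined by a triple bond. The other product `C[N-:1][N+:4]#[C:9]c1ccccc1COC(C)=O` has an open chain of C9, N4 and N1. C9 is triple-bonded to N4, which carries a formal positive charge, and N4 is single-bonded to N1, which carries a formal negative charge beside its methyl group. C9 has two neighbours here, N4 and the benzene carbon. The reactant and dinitrogen are drawn with no formal charges. Barriers are told in electronic energy, at B3LYP-D3(BJ)/def2-SVP; every barrier is taken from the reactant at its lowest located minimum; no structure was relaxed in a solvent model: each such model acts on the gas-phase geometries as they are. This step's barrier stands at 44.4 kcal/mol in a conductor-like polarizable continuum model of acetonitrile and at 44.9 kcal/mol in the SMD (solvation model based on density) continuum model of acetonitrile: the change of model shifts the barrier by +0.5 kcal/mol. With 274 steps of this class counted, eight of ten shifts lie from +0.7 kcal/mol to +1.3 kcal/mol, around a median of +1.1 kcal/mol; this step belongs to those counted and lies below that span. When a further step of the class is taken up, its barrier in the conductor-like model of acetonitrile plus 1.1 kcal/mol stands for the one in the SMD model of acetonitrile, plus or minus 0.4 kcal/mol, the farthest that the span runs from its median; that margin is on the change of model alone. Taking this step as the case, 44.4 kcal/mol plus 1.1 kcal/mol is 45.5 kcal/mol; the calculation in the SMD model of acetonitrile gives 44.9 kcal/mol, and that leaves 0.6 kcal/mol, outside the margin; had nothing been added, only 0.5 kcal/mol would lie between the two: this step is served better without the rule.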